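`[H]/[N:7]=[CH:5]\C.C=C[CH:9]([CH:3]=C)[NH2:1]`

Ring to keep in mind for this one: at the saddle point the reacting atoms C3, C5, N7, H1, N1 and C9 form a ring of six, in the step `[H]/[N:7]=[CH:5]\C.C=C[CH:9]([CH:3]=C)[NH2:1]>>C=[CH:3][CH:5](C)[NH2:7].[H]/[N:1]=[CH:9]/C=C`. In this step, as in every member of its class, a carbon-carbon bond forms, a hydrogen-nitrogen bond forms, a carbon-carbon bond breaks, a hydrogen-nitrogen bond breaks, a carbon-nitrogen single bond becomes a double bond and a carbon-nitrogen double bond becomes a single bond; the members are steps that start from two molecules, all from a public data set and recomputed here. Of a structure only the changing bonds, and which of them have an atom in common, decide on membership; 10 non-hydrogen atoms is the largest member's size.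

Now the drawing. `[H]/[N:7]=[CH:5]\C` is an imine: N7 carries one hydrogen and a double bond to C5, and C5 carries one hydrogen and a methyl group. `C=C[CH:9]([CH:3]=C)[NH2:1]` is a primary amine: N1 carries H1, another hydrogen and a single bond to C9. C9 carries one hydrogen and two vinyl groups, and C3 is the inner carbon of one of those groups. Between these two molecules, C9-C3 breaks and C5-C3 forms. H1-N1 breaks and N7-H1 forms. C9-N1 rises to a double bond and C5-N7 drops to a single bond. New in `C=[CH:3][CH:5](C)[NH2:7]` are C5-C3 and N7-H1: C5 now bears a methyl group, one hydrogen, N7 and the vinyl group joined through C3, and N7 bears two hydrogens, the former H1 among them. New in `[H]/[N:1]=[CH:9]/C=C` is the double bond C9-N1: N1 bears one hydrogen, and C9 bears one hydrogen and the remaining vinyl group.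

In this class two molecules meet at the saddle point; its barriers here are measured from the separated molecules, at B3LYP-D3(BJ)/def2-SVP, on that level's own geometries and harmonic frequencies, each gas ideal at 1 atm, 298.15 K. To the electronic barrier are added the changes in zero-point energy and thermal enthalpy and the entropy term, which is minus the temperature times the change in entropy. This step's barrier is 49.9 kcal/mol in electronic energy and 60.5 kcal/mol in free energy: a correction of +10.6 kcal/mol. By itself the entropy term is +13.3 kcal/mol: two molecules that moved freely are one unit at the saddle point, and that motion is now vibration. 91 steps of the class are counted: their median correction is +10.5 kcal/mol, and four of five run from +8.4 kcal/mol to +11.7 kcal/mol; this step's correction lies inside that range. An estimate for a further step of the class: its electronic barrier and 10.5 kcal/mol on top, give or take 2.1 kcal/mol; at least four counted steps in five bear that out. 49.9 kcal/mol plus 10.5 kcal/mol makes 60.4 kcal/mol; computed: 60.5 kcal/mol; the gap, 0.1 kcal/mol, lies inside the margin. This step's electronic barrier is better taken from ωB97M-V/def2-TZVP, which on the same geometries gives 63.3 kcal/mol.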